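Picture what the forecaster had in hand: the two drawn structures, the list of bonds that change, the method and the question. What was missing? Every number of the calculation. Here is the step, `C=[C:7]=[C:6](O)[C@:4](N)(O)[CH:5]=O>>C=[C:7]([CH:5]=O)/[C:6](O)=[C:4](\N)O`.

Read the drawing yourself. In the reactant `C=[C:7]=[C:6](O)[C@:4](N)(O)[CH:5]=O` the carbon C4 carries an amino group, a hydroxyl group and the formyl carbon C5, and it is bonded to C6. C6 bears a hydroxyl group and is doubly bonded to C7, the middle carbon of the cumulated pair of double bonds. In the product `C=[C:7]([CH:5]=O)/[C:6](O)=[C:4](\N)O` the formyl group sits on C7. So C4-C5 breaks and C7-C5 forms. C6-C7 drops to a single bond, and C6-C4 rises to a double bond. The four reacting atoms C4, C5, C7 and C6 make up a four-membered ring at the transition state.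

How did the forecaster get from there to numbers? The forecaster pictured the formyl carbon as a bridge between C4 and C7, and it expected both partial bonds to be long. The forecaster reasoned that the amino and hydroxyl groups on C4 would steady whatever character builds up there as the old bond weakens. It thought that the hydroxyl group on C6 would help in the same sense. The forecaster judged that shifts of an acyl group over three carbons should be demanding, but it expected the substituents and the loss of the cumulated double bonds to bring the barrier down. The forecaster argued that the old bond would have to be largely broken before the new one is well formed, and it expected the energy released by the step to pull the other way. From these two pulls the forecaster concluded that the transition state should be central. It also expected C4-C5 to be the shorter of the two partial bonds.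

Now the calculation. What does the ring look like at the saddle point? On the two lengths: C4-C5 at the transition state, 1.71 Å, and C7-C5, 1.73 Å, are about the same. For what follows you need one convention: charges are IAO charges and bond orders are Wiberg bond orders in the IAO basis, at B3LYP-D3(BJ)/def2-SVP on the data set's geometries. The calculation gives C4-C5 with a bond order of 0.65 at the transition state and C7-C5 with a bond order of 0.65. How far has each bond come? C4-C5 has made 28% of its change in bond order, and C7-C5 has made 62% of its change in bond order. At the transition state, C7-C5 is further along than C4-C5. So the forecaster's guess that the old bond would be largely broken before the new one is well formed does not hold. For the pair as a whole, the two forming and breaking bonds have made 45% of their change in bond order on average at the transition state. The other two sides of the ring show C6-C7 with a bond order of 1.17 and C6-C4 with a bond order of 1.01.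

How high is the saddle point? Before any energy, note the convention: the level is B3LYP-D3/TZVP in the gas phase and the energies are given in electronic energy, unless something else is named; a barrier is counted from the reactant as the data set optimised it on its own. The RGD1 data set gives the energies, at B3LYP-D3/TZVP; ours, on the set's geometries, are the bond orders and charges, at B3LYP-D3(BJ)/def2-SVP; the set assigned the saddle point to this reaction with a trained classifier, and it reports no path followed from it at a DFT level. The data set lists this step in the opposite direction: the side told here as the reactant is the one that it lists as the product, and the barrier told here is counted from the data set's own energies of the saddle point and of that side. The calculation gives a 40.4 kcal/mol barrier in electronic energy at B3LYP-D3/TZVP in the gas phase (above the reactant as the data set optimised it on its own). For the two sides of the step it gives a reaction energy of -17.9 kcal/mol in electronic energy at B3LYP-D3/TZVP in the gas phase (between the molecules of the two sides, each as the data set optimised it on its own). For the way back it gives a reverse barrier in electronic energy at B3LYP-D3/TZVP in the gas phase (above the product as the data set optimised it on its own) that comes to 58.3 kcal/mol.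

Now go through the forecast item by item. On the position of the saddle point: the blind forecast that the transition state would be central holds: the saddle point is central. On the breaking bond: the blind forecast of 2.15 Å for C4-C5 at the transition state is 0.44 Å longer than the calculated value. On the forming bond: the forecast of 2.30 Å for C7-C5 is 0.57 Å longer than the calculated value. On the barrier: the blind forecast of 33.0 kcal/mol for the barrier in electronic energy at B3LYP-D3/TZVP in the gas phase (above the reactant as the data set optimised it on its own) lies 7.4 kcal/mol under the calculated value.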